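`CCC/[N:6]=[CH:4]/[C:7](C)=[C:8](C)[CH3:9]`

Start at the imine end. N6 carries a propyl group and is double-bonded to C4, a carbon with one hydrogen. C4 is joined to C7, which bears a methyl group and is double-bonded to C8. C8 carries two methyl groups, and the carbon of one of them, C9, holds the hydrogen H9 that moves. The step as drawn is `CCC/[N:6]=[CH:4]/[C:7](C)=[C:8](C)[CH3:9]>>CCC[NH:6]/[CH:4]=[C:7](/C)[C:8](C)=[CH2:9]`. The step drawn here, read from left to right, is a [1,5] sigmatropic shift of hydrogen from a methyl group, cis to the imine carbon and facing the lone pair of nitrogen, to the nitrogen of a 1-azadiene, giving a dienamine.

Reading the two sides against each other, the new bond H9-N6 forms and C9-H9 breaks. C9-C8 rises to a double bond, and so does C7-C4. C8-C7 drops to a single bond, and so does C4-N6. The nitrogen now carries the propyl group and a hydrogen, and the chain finishes in a methylene end at C9.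

How high is the barrier for this step, and what does it come to at each level? What separates the two ends of the step in energy? The saddle point and the minima on both sides were optimised at B3LYP-D3(BJ)/def2-SVP. Every other level here is a single point on those same structures. Unless the sentence names something else, read every energy as electronic energy at B3LYP-D3(BJ)/def2-SVP in the gas phase and every barrier as measured from the reactant at its lowest located minimum.

Take the levels in turn, beginning with the two that share a basis set. Set against B3LYP-D3(BJ)/def2-SVP, B3LYP/6-31G(d)//B3LYP-D3(BJ)/def2-SVP raises the barrier, counted from the reactant at its lowest located minimum, by 4.7 kcal/mol; both barriers are in electronic energy in the gas phase. The second of that pair brings in another functional. Set against B3LYP-D3(BJ)/def2-SVP, M06-2X/6-31G(d)//B3LYP-D3(BJ)/def2-SVP raises the barrier, counted from the reactant at its lowest located minimum, by 5.3 kcal/mol; both barriers are in electronic energy in the gas phase. Next comes a level on the same basis set as the one used for the structures. Set against B3LYP-D3(BJ)/def2-SVP, PBE0-D3(BJ)/def2-SVP//B3LYP-D3(BJ)/def2-SVP lowers the barrier, counted from the reactant at its lowest located minimum, by 1.6 kcal/mol; both barriers are in electronic energy in the gas phase. That leaves one level, with a basis set of its own. Set against B3LYP-D3(BJ)/def2-SVP, ωB97X-D/6-311+G(d,p)//B3LYP-D3(BJ)/def2-SVP raises the barrier, counted from the reactant at its lowest located minimum, by 3.1 kcal/mol; both barriers are in electronic energy in the gas phase.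

Now the barriers themselves. In the calculation, with the saddle point and the minima on both sides kept as optimised at B3LYP-D3(BJ)/def2-SVP, the barrier in electronic energy above the reactant at its lowest located minimum in the gas phase comes to 27.0 kcal/mol at B3LYP-D3(BJ)/def2-SVP, 31.7 kcal/mol at B3LYP/6-31G(d), 32.3 kcal/mol at M06-2X/6-31G(d), 25.4 kcal/mol at PBE0-D3(BJ)/def2-SVP and 30.1 kcal/mol at ωB97X-D/6-311+G(d,p).

Then the two ends of the step, in the same order of levels. The calculation gives the step a reaction energy of 4.3 kcal/mol at B3LYP-D3(BJ)/def2-SVP in the gas phase, in electronic energy, between the reactant and the product, each at its lowest located minimum. Beside it stands a reaction energy of 8.8 kcal/mol at B3LYP/6-31G(d)//B3LYP-D3(BJ)/def2-SVP in the gas phase, in electronic energy, between the reactant and the product, each at its lowest located minimum. Next comes a reaction energy of 6.9 kcal/mol at M06-2X/6-31G(d)//B3LYP-D3(BJ)/def2-SVP in the gas phase, in electronic energy, between the reactant and the product, each at its lowest located minimum. Then there is a reaction energy of 4.0 kcal/mol at PBE0-D3(BJ)/def2-SVP//B3LYP-D3(BJ)/def2-SVP in the gas phase, in electronic energy, between the reactant and the product, each at its lowest located minimum. Last comes a reaction energy of 3.9 kcal/mol at ωB97X-D/6-311+G(d,p)//B3LYP-D3(BJ)/def2-SVP in the gas phase, in electronic energy, between the reactant and the product, each at its lowest located minimum.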